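How high is the barrier of this step, and how much does the number depend on the level of theory?

Start with the groups on the reacting atoms in `CO[C@@H:1]1[C:2](=O)[CH:7]=[C:9]1Cc1ccccc1>>CO/[CH:1]=[C:9](\Cc1ccccc1)[CH:7]=[C:2]=O`. On the left stands a four-membered ring made of C1, C2, C7 and C9. C1 carries a methoxy group and one hydrogen, and it is bonded to both C2 and C9. C2 is the carbonyl carbon of the ring, with its oxygen outside the ring. C7 carries one hydrogen and is joined to C9 by the double bond of the ring, and C9 carries the benzyl group.

On the right the ring is gone and an open chain runs from C1 through C9 and C7 to C2. The C2-C1 bond breaks, C2-C7 rises to a double bond, C9-C1 rises to a double bond and C7-C9 drops to a single bond. The methoxy group remains on C1, the benzyl group remains on C9, and C2 now has double bonds to C7 and to its oxygen.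

The step drawn here, read from left to right, is an electrocyclic ring opening of a cyclobutenone to a vinylketene.

Two questions are open. How high is the barrier at this one saddle point, and what does each further level make of it? The saddle point and the minima on both sides were optimised at B3LYP-D3(BJ)/def2-SVP in the gas phase. Every other level below is a single point on those geometries: the atoms stay where the optimisation left them, and only the energy is worked out anew.

Unless something else is named, an energy here is an electronic energy at B3LYP-D3(BJ)/def2-SVP in the gas phase, and a barrier is counted from the reactant at its lowest located minimum. The calculation gives a 22.6 kcal/mol barrier in electronic energy above the reactant at its lowest located minimum at B3LYP-D3(BJ)/def2-SVP in the gas phase. Read from left to right, the step carries a reaction energy in electronic energy between the separate, relaxed molecules of the two sides at B3LYP-D3(BJ)/def2-SVP in the gas phase that comes to -4.4 kcal/mol.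

Now the other levels, each with three questions: what is the barrier, what is the reaction energy, and what is the shift?

The first single point yields a 22.6 kcal/mol barrier in electronic energy above the reactant at its lowest located minimum at B3LYP/6-31G(d)//B3LYP-D3(BJ)/def2-SVP in the gas phase. For the step as a whole there is a reaction energy in electronic energy between the separate, relaxed molecules of the two sides at B3LYP/6-31G(d)//B3LYP-D3(BJ)/def2-SVP in the gas phase that comes to -1.8 kcal/mol. Set against B3LYP-D3(BJ)/def2-SVP, B3LYP/6-31G(d)//B3LYP-D3(BJ)/def2-SVP moves the barrier, counted from the reactant at its lowest located minimum, by 0.0 kcal/mol, which counts as about the same, both in electronic energy in the gas phase.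

The next single point keeps that basis set and returns a 23.1 kcal/mol barrier in electronic energy above the reactant at its lowest located minimum at B3LYP-D3(BJ)/6-31G(d)//B3LYP-D3(BJ)/def2-SVP in the gas phase. The two sides of the step are separated by a reaction energy in electronic energy between the separate, relaxed molecules of the two sides at B3LYP-D3(BJ)/6-31G(d)//B3LYP-D3(BJ)/def2-SVP in the gas phase that comes to -2.4 kcal/mol. Set against B3LYP-D3(BJ)/def2-SVP, B3LYP-D3(BJ)/6-31G(d)//B3LYP-D3(BJ)/def2-SVP moves the barrier, counted from the reactant at its lowest located minimum, by 0.5 kcal/mol, which counts as about the same, both in electronic energy in the gas phase.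

Two single points remain, on one functional with two basis sets, and the first of the pair yields a 25.4 kcal/mol barrier in electronic energy above the reactant at its lowest located minimum at M06-2X/6-311+G(d,p)//B3LYP-D3(BJ)/def2-SVP in the gas phase. Its figure for the whole step is a reaction energy in electronic energy between the separate, relaxed molecules of the two sides at M06-2X/6-311+G(d,p)//B3LYP-D3(BJ)/def2-SVP in the gas phase that comes to -2.4 kcal/mol. Set against B3LYP-D3(BJ)/def2-SVP, M06-2X/6-311+G(d,p)//B3LYP-D3(BJ)/def2-SVP raises the barrier, counted from the reactant at its lowest located minimum, by 2.8 kcal/mol, both in electronic energy in the gas phase.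

The second of the pair returns a 25.1 kcal/mol barrier in electronic energy above the reactant at its lowest located minimum at M06-2X/def2-TZVP//B3LYP-D3(BJ)/def2-SVP in the gas phase. For the whole step it has a reaction energy in electronic energy between the separate, relaxed molecules of the two sides at M06-2X/def2-TZVP//B3LYP-D3(BJ)/def2-SVP in the gas phase that comes to -3.5 kcal/mol. Set against B3LYP-D3(BJ)/def2-SVP, M06-2X/def2-TZVP//B3LYP-D3(BJ)/def2-SVP raises the barrier, counted from the reactant at its lowest located minimum, by 2.5 kcal/mol, both in electronic energy in the gas phase.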